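`CCC[C@@:1]1(C)[CH2:7][C:6](=O)[O:2]1>>CCC[C:1](C)=[CH2:7].O=[C:6]=[O:2]`

`C[C@@:1]1(C(F)(F)F)[CH2:7][C:6](=O)[O:2]1>>C[C:1](C(F)(F)F)=[CH2:7].O=[C:6]=[O:2]`

As drawn, from left to right, either reaction is a loss of carbon dioxide from a beta-lactone ([2+2] cycloreversion to an alkene).

The single change between the two structures is one substituent: a propyl group in the propyl member, a trifluoromethyl group in the trifluoromethyl member. Each reactant is a lactone with a four-membered ring of three carbons and one oxygen. Going round that ring, the quaternary carbon C1 is bonded to the ring oxygen O2, O2 to the carbonyl carbon C6, C6 to the methylene carbon C7, and C7 to C1. C1 also bears a methyl group in both members, and the varied group is its fourth substituent. The varied group therefore stands directly on C1, an atom that loses its bond to O2 in the reaction. In both reactions, C7-C6 breaks and C1-O2 breaks. C7-C1 rises to a double bond, and O2-C6 rises to a double bond. The products are carbon dioxide, which contains C6 and O2, and an alkene with C7 as its methylene end. In the propyl member, C1 of the alkene carries the methyl and propyl groups; in the trifluoromethyl member, it carries the methyl and trifluoromethyl groups.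

No lower barrier is named where the two lie within 1.0 kcal/mol; either member's barrier starts from the reactant at its lowest located minimum; every barrier below is an electronic energy in the gas phase; the energies at both levels rest on the geometries optimised at B3LYP-D3(BJ)/def2-SVP. At M06-2X/def2-TZVP the barrier is 38.4 kcal/mol for the propyl member and 46.4 kcal/mol for the trifluoromethyl member, a gap of 8.0 kcal/mol with the propyl member as the lower. The propyl member's barrier stands at 38.0 kcal/mol and the trifluoromethyl member's at 45.3 kcal/mol at ωB97M-V/def2-TZVP: the propyl member has the lower barrier, by 7.3 kcal/mol. From M06-2X/def2-TZVP to ωB97M-V/def2-TZVP the propyl member's barrier moves by -0.4 kcal/mol and the trifluoromethyl member's by -1.1 kcal/mol; the trifluoromethyl member's barrier less the propyl member's makes a gap of +8.0 kcal/mol before the change and of +7.3 kcal/mol after, a move of 0.7 kcal/mol. For the 196 pairs counted in this class, which 106 reactions make up, barriers move by 0.6 kcal/mol in the median, gaps by 0.3 kcal/mol, each taken without its sign; in eight of ten pairs the gap moves by 0.5 kcal/mol at most; counted over the 145 pairs whose gap is called at M06-2X/def2-TZVP: the same order at ωB97M-V/def2-TZVP in 139, the other order in none, too close to call in 6; the count takes in this pair too. As for a further pair of this class, carry the gap over from M06-2X/def2-TZVP to ωB97M-V/def2-TZVP unchanged and allow 0.5 kcal/mol, which covers eight cases of ten; against a gap's 0.3 kcal/mol, a barrier's own median move is 0.6 kcal/mol: twice as much or more; how true either level is lies outside these numbers. This pair's own move of the gap, 0.7 kcal/mol, lies beyond the 0.5 kcal/mol that covers eight cases of ten; the propyl member has the lower barrier at M06-2X/def2-TZVP and at ωB97M-V/def2-TZVP alike: the order holds.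

How often such an estimate holds was counted on some computed cases of the class; for further cases it may hold less often.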